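In this case the forecaster had the structures, the bonds that change, the level of theory and the medium to work with. What it lacked was every energy, length and bond order of the calculation. The reaction as drawn is `O=[C:8]=[C:3](F)F.CO[C:2]#[CH:4]>>CO[C:2]1=[CH:4][C:8](=O)[C:3]1(F)F`. As drawn, from left to right, this step is a [2+2] cycloaddition of a ketene with an alkyne to a cyclobutenone. Partner A is `O=[C:8]=[C:3](F)F`, which bears C3 and C8, and partner B is `[CH:4]#[C:2]OC`, which bears C2 and C4.

The structures can be read directly. In partner A, C8 is bonded to C3 and to the oxygen, and C3 bears two fluorine atoms. In partner B, C2 bears the methoxy group and is joined by a triple bond to C4, the terminal carbon with its hydrogen. The drawn product is a four-membered ring that carries a carbonyl group, a methoxy group and two fluorine atoms. Two bonds form, C3-C2 and C8-C4. The product shows a double bond between C2 and C4, and a single bond between C3 and C8.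

The forecaster reasoned that the fluorine atoms would drain electron density from the ketene and make C8 strongly electrophilic. It reasoned that the methoxy group would place nucleophilic character on C4. The forecaster concluded that the first contact should be between C8 and C4. It pictured positive charge on C2 beside the oxygen and negative charge on the ketene oxygen. The forecaster expected C3-C2 to close later and to be still very long at the transition state, because C2 would be the cationic end that needs to rotate into position. The C8-C4 distance was expected to be the shorter of the two. A strongly exothermic conversion was also expected, so the transition state should sit early along the path. The forecaster judged that the pairing of donor and acceptor should give a low barrier.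

What follows describes one computed path, and its numbers speak for that path alone. The first question is the geometry of the transition state. The optimised structure has C8-C4 at 2.11 Å at the transition state. The forecast of 2.05 Å for C8-C4 came out 0.06 Å too short, which counts as a hit. In the same structure the calculation has C3-C2 at 3.01 Å. The forecast of 2.75 Å for C3-C2 came out 0.26 Å too short. For scale, the ring of the product shows C8-C4 at 1.48 Å at the product end of the path and C3-C2 at 1.52 Å.

The account now moves from distances to electrons. Bond orders are Wiberg bond orders in the IAO basis and charges are IAO charges, at B3LYP-D3(BJ)/def2-SVP. The two new contacts carry a C8-C4 bond order of 0.28 at the transition state and a C3-C2 bond order of 0.03. Within the partners, the computed structure has a C3-C8 bond order of 1.56 and a C4-C2 bond order of 2.45. C8-C4 stands at 25% of its change in bond order, and C3-C2 stands at 3% of its change in bond order. The two forming bonds have made 14% of their change in bond order on average. The blind forecast that the transition state would be early holds: the transition state is early. Along the path C8-C4 changes before C3-C2. The path runs in two stages through a single transition state, with no minimum between them.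

The frontier orbitals come next. The calculation places the HOMO of partner B at -6.6 eV at B3LYP-D3(BJ)/def2-SVP, and it places the LUMO of partner A at -2.8 eV at B3LYP-D3(BJ)/def2-SVP. The gap from the HOMO of partner B to the LUMO of partner A at B3LYP-D3(BJ)/def2-SVP, 3.9 eV, is smaller than the gap from the HOMO of partner A to the LUMO of partner B at B3LYP-D3(BJ)/def2-SVP, 7.9 eV.

Energies remain for the end of this discussion. Throughout, barriers are counted from the complex of the two partners; unless something else is named they are given in electronic energy with zero-point energy, in the gas phase, at ωB97M-V/def2-TZVP//B3LYP-D3(BJ)/def2-SVP. Reaching the shape of the saddle point asks for 10.6 kcal/mol of electronic energy to distort partner A into its transition-state shape at B3LYP-D3(BJ)/def2-SVP in the gas phase. On the other side it asks for 2.8 kcal/mol of electronic energy to distort partner B into its transition-state shape at B3LYP-D3(BJ)/def2-SVP in the gas phase. Against these costs stands an electronic interaction energy of -15.7 kcal/mol between the two distorted partners at the transition state at B3LYP-D3(BJ)/def2-SVP in the gas phase. The path as a whole has a reaction energy in electronic energy with zero-point energy between the minima at the two ends of the path at ωB97M-V/def2-TZVP//B3LYP-D3(BJ)/def2-SVP in the gas phase that comes to -78.8 kcal/mol. For the climb itself, the calculation gives a barrier in electronic energy with zero-point energy above the complex of the two partners at ωB97M-V/def2-TZVP//B3LYP-D3(BJ)/def2-SVP in the gas phase that comes to 6.2 kcal/mol. The blind forecast of 12.0 kcal/mol for the barrier in electronic energy with zero-point energy above the complex of the two partners at ωB97M-V/def2-TZVP//B3LYP-D3(BJ)/def2-SVP in the gas phase came out 5.8 kcal/mol too high.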